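`c1ccc(C[C@@H:2]([O:9][CH:8]=[CH2:7])[CH:1]=[CH2:3])cc1`

The carbon C2 carries a benzyl group and a hydrogen beside its two reacting partners, the oxygen O9 and the alkene carbon C1, and it is the one stereocentre of the reactant. The reaction as drawn is `c1ccc(C[C@@H:2]([O:9][CH:8]=[CH2:7])[CH:1]=[CH2:3])cc1>>c1ccc(C/[CH:2]=[CH:1]\[CH2:3][CH2:7][CH:8]=[O:9])cc1`. The step drawn here, read from left to right, is a Claisen-type [3,3]-sigmatropic rearrangement of an allyl vinyl or allyl aryl ether, sulfide or amine. The reactant is an ether: O9 joins C2 to C8, and C8 is double-bonded to the methylene end C7, while C1 is double-bonded to the methylene end C3. The new bond C7-C3 forms between these two methylene ends, and O9-C2 breaks. C8-O9 rises to a double bond, and C8 is now an aldehyde carbon. C2-C1 rises to a double bond, drawn cis, with the benzyl group on C2 and C3 on C1 on the same side. C7-C8 and C1-C3 each drops to a single bond, and the product is an open chain from the aldehyde carbon C8 through C7 and C3 to C1. At the saddle point the six reacting atoms form a ring in the chair shape. A barrier is counted from the reactant at its lowest located minimum; the level is B3LYP-D3(BJ)/def2-SVP throughout, and the kind of energy is electronic; nothing was optimised in a solvent model: the gas-phase geometries are kept, and the energy in such a model is computed on them as they are. This step's barrier is 27.3 kcal/mol in the gas phase and 26.0 kcal/mol in a conductor-like polarizable continuum model of acetonitrile; that makes a shift of -1.3 kcal/mol. With 2,229 steps of this class counted, the shift of the barrier has -1.2 kcal/mol as its median and -2.1 kcal/mol to -0.2 kcal/mol as the span of eight in ten; this step is one of the counted; it lies within that span. As for a further step of this class, the barrier in the gas phase less 1.2 kcal/mol serves as the estimate of the one in the conductor-like model of acetonitrile, plus or minus 1.0 kcal/mol, the span's greatest distance from the median; no error of a continuum model is in that margin, only the spread of the shift; at 1.0 kcal/mol the margin is over half of the median's 1.2 kcal/mol: the rule says which way the barrier shifts rather than how far. This step's barrier by the rule is 27.3 kcal/mol less 1.2 kcal/mol, which is 26.1 kcal/mol; the barrier computed in the conductor-like model of acetonitrile is 26.0 kcal/mol; the gap, 0.1 kcal/mol, lies inside the margin; the barrier in the gas phase, left as it is, lies 1.3 kcal/mol from the value computed in the conductor-like model of acetonitrile.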